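I start with what is drawn. The first molecule, `[CH2:2]=[O+:7][O-:4]`, is a chain of three atoms: the methylene carbon C2, the central oxygen O7 with a formal positive charge, and the terminal oxygen O4 with a formal negative charge. The second molecule, `[CH2:9]=[C:8](F)C=O`, has a carbon-carbon double bond. C8 carries a fluorine and a formyl group. C9 is a plain methylene end. In the product `O=C[C:8]1(F)[CH2:2][O:7][O:4][CH2:9]1` a ring of five atoms has closed. C2-C8 forms. O4-C9 forms. C2-O7 drops to a single bond, and C8-C9 drops to a single bond too. The shape at the saddle point is endo, with the formyl group's carbonyl s-cis to the C8-C9 double bond.

How high is the climb? The forecaster reasoned that the three-atom partner is high in energy and needs hardly any distortion before bonding starts. It reasoned that O4 would meet the end of the alkene from which the formyl group pulls density. The forecaster thought that the effects of the aldehyde group over the forming ring would roughly cancel, so it expected a low positive barrier. For the reaction energy, the forecaster argued that a weak three-atom system and a pi bond would be traded for two strong sigma bonds, so a strong release of energy was expected.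

Now I need a convention: unless something else is named, an energy here is an electronic energy at ωB97M-V/def2-TZVP on geometries from B3LYP-D3(BJ)/def2-SVP in the gas phase, and a barrier is counted from the separated molecules. The saddle point then comes with a barrier of -3.4 kcal/mol in electronic energy above the separated molecules at ωB97M-V/def2-TZVP//B3LYP-D3(BJ)/def2-SVP in the gas phase. The blind forecast of 7.0 kcal/mol for the barrier in electronic energy above the separated molecules at ωB97M-V/def2-TZVP//B3LYP-D3(BJ)/def2-SVP in the gas phase was 10.4 kcal/mol too high. The other side of the step lies at a reaction energy of -68.1 kcal/mol in electronic energy between the separate, relaxed molecules of the two sides at ωB97M-V/def2-TZVP//B3LYP-D3(BJ)/def2-SVP in the gas phase. On that quantity, the blind forecast of -50.0 kcal/mol for the reaction energy in electronic energy between the separate, relaxed molecules of the two sides at ωB97M-V/def2-TZVP//B3LYP-D3(BJ)/def2-SVP in the gas phase was 18.1 kcal/mol too high.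

I go on through the kinds of energy. With vibrations at their lowest level I get a barrier of -1.9 kcal/mol in electronic energy with zero-point energy above the separated molecules at ωB97M-V/def2-TZVP//B3LYP-D3(BJ)/def2-SVP in the gas phase. Next comes a barrier of -2.5 kcal/mol in enthalpy above the separated molecules at ωB97M-V/def2-TZVP//B3LYP-D3(BJ)/def2-SVP in the gas phase. Then the free energy: going from electronic energy to free energy (harmonic, 1 atm) at B3LYP-D3(BJ)/def2-SVP in the gas phase raises the barrier, counted from the separated molecules, by 13.4 kcal/mol. That leaves me with a barrier of 10.0 kcal/mol in free energy (harmonic, 1 atm) above the separated molecules at ωB97M-V/def2-TZVP//B3LYP-D3(BJ)/def2-SVP in the gas phase.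

What about soft vibrations? After Grimme, each vibration's entropy is placed between that of a harmonic oscillator and that of a free rotor, closer to the rotor the softer the vibration is, while zero-point energy and enthalpy stay harmonic. Treated this way, the same saddle point has a barrier of 10.2 kcal/mol in free energy (low modes after Grimme, 1 atm) above the separated molecules at ωB97M-V/def2-TZVP//B3LYP-D3(BJ)/def2-SVP in the gas phase. I change the standard state and return to harmonic modes, and I find a barrier of 8.1 kcal/mol in free energy (harmonic, 1 M) above the separated molecules at ωB97M-V/def2-TZVP//B3LYP-D3(BJ)/def2-SVP in the gas phase.

Now the other starting point. From where else can I count? For the same saddle point the calculation gives a barrier of 1.2 kcal/mol in electronic energy above the complex of the two partners at ωB97M-V/def2-TZVP//B3LYP-D3(BJ)/def2-SVP in the gas phase. The free energy from that zero is a barrier of 2.8 kcal/mol in free energy (harmonic, 1 atm) above the complex of the two partners at ωB97M-V/def2-TZVP//B3LYP-D3(BJ)/def2-SVP in the gas phase.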